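How high is the barrier of the step `c1ccc([C:9]#[N+:8][S-:6])cc1.Br[C:2]#[CH:7]>>Br[c:2]1[c:9](-c2ccccc2)[n:8][s:6][cH:7]1`, and what does that word stand for in numbers?

A phenyl group sits on C9, and C9 is joined to N8, which carries S6 at the end of the chain. N8 bears the formal positive charge and S6 the formal negative one. On the other partner, bromine sits on C2 and hydrogen on C7. C9-C2 and S6-C7 are the new bonds. The drawn product has a five-membered ring with bromine and phenyl on neighbouring carbons. As drawn, from left to right, this step is a 1,3-dipolar cycloaddition of a nitrile sulfide to an alkyne.

The forecaster reasoned that a weakly bound dipole with a soft sulfur end should be reactive. It expected the phenyl group to raise the barrier a little by conjugation. It pictured a long and soft forming bond to sulfur. For the overall change, the forecaster reasoned that two new sigma bonds and a stabilised product ring should provide the driving force. It also expected the release of the unstable dipole to push the same way. It judged that a sulfur-carbon bond weaker than an oxygen one would temper the value.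

Unless something else is named, an energy here is an electronic energy at ωB97M-V/def2-TZVP on geometries from B3LYP-D3(BJ)/def2-SVP in the gas phase and a barrier is counted from the separated molecules. The calculation gives an 11.3 kcal/mol barrier in electronic energy above the separated molecules at ωB97M-V/def2-TZVP//B3LYP-D3(BJ)/def2-SVP in the gas phase. The blind forecast of 10.0 kcal/mol for the barrier in electronic energy above the separated molecules at ωB97M-V/def2-TZVP//B3LYP-D3(BJ)/def2-SVP in the gas phase lies 1.3 kcal/mol under the calculated value and counts as a hit.

The kind of energy comes next. With zero-point energy, the saddle point stands at an 11.6 kcal/mol barrier in electronic energy with zero-point energy above the separated molecules at ωB97M-V/def2-TZVP//B3LYP-D3(BJ)/def2-SVP in the gas phase. Enthalpy brings an 11.3 kcal/mol barrier in enthalpy above the separated molecules at ωB97M-V/def2-TZVP//B3LYP-D3(BJ)/def2-SVP in the gas phase. Free energy brings a 21.5 kcal/mol barrier in free energy (harmonic, 1 atm) above the separated molecules at ωB97M-V/def2-TZVP//B3LYP-D3(BJ)/def2-SVP in the gas phase. At B3LYP-D3(BJ)/def2-SVP in the gas phase, free energy (harmonic, 1 atm) in place of electronic energy raises the barrier, counted from the separated molecules, by 10.2 kcal/mol. The low-mode treatment gives a 22.5 kcal/mol barrier in free energy (low modes after Grimme, 1 atm) above the separated molecules at ωB97M-V/def2-TZVP//B3LYP-D3(BJ)/def2-SVP in the gas phase. The standard state of a free energy for dissolved molecules is the fixed concentration to which every species is referred, and a molar reference replaces a fixed gas pressure. On that molar footing, the two free energies are a 19.7 kcal/mol barrier in free energy (harmonic, 1 M) above the separated molecules at ωB97M-V/def2-TZVP//B3LYP-D3(BJ)/def2-SVP in the gas phase and a 20.6 kcal/mol barrier in free energy (low modes after Grimme, 1 M) above the separated molecules at ωB97M-V/def2-TZVP//B3LYP-D3(BJ)/def2-SVP in the gas phase.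

Now the level of theory. With the saddle point and the minima on both sides kept as optimised at B3LYP-D3(BJ)/def2-SVP, the barrier in electronic energy above the separated molecules in the gas phase comes to 7.8 kcal/mol at B3LYP-D3(BJ)/def2-SVP, 7.7 kcal/mol at B3LYP-D3(BJ)/6-31G(d), 9.6 kcal/mol at B3LYP-D3(BJ)/def2-TZVP, 11.6 kcal/mol at ωB97X-D/def2-SVP and 11.3 kcal/mol at ωB97M-V/def2-TZVP. Each alternative can then stand against the level of the geometry. With B3LYP-D3(BJ)/def2-SVP as the reference, B3LYP-D3(BJ)/6-31G(d)//B3LYP-D3(BJ)/def2-SVP moves the barrier, counted from the separated molecules, by no more than 0.1 kcal/mol, in electronic energy in the gas phase: the two values count as about the same. Next, with B3LYP-D3(BJ)/def2-SVP as the reference, B3LYP-D3(BJ)/def2-TZVP//B3LYP-D3(BJ)/def2-SVP gives a barrier, counted from the separated molecules, that is 1.8 kcal/mol higher, in electronic energy in the gas phase. Finally, with B3LYP-D3(BJ)/def2-SVP as the reference, ωB97X-D/def2-SVP//B3LYP-D3(BJ)/def2-SVP gives a barrier, counted from the separated molecules, that is 3.8 kcal/mol higher, in electronic energy in the gas phase.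

The continuum solvents come last. The barrier, counted from the separated molecules, rises by 1.2 kcal/mol on the way from the gas phase into a conductor-like polarizable continuum model of toluene, at B3LYP-D3(BJ)/def2-SVP, in electronic energy, and the barrier, counted from the separated molecules, rises by 1.7 kcal/mol on the way from the gas phase into the SMD (solvation model based on density) continuum model of toluene, at B3LYP-D3(BJ)/def2-SVP, in electronic energy. For the second solvent, the barrier, counted from the separated molecules, rises by 2.4 kcal/mol on the way from the gas phase into a conductor-like polarizable continuum model of acetonitrile, at B3LYP-D3(BJ)/def2-SVP, in electronic energy, and the barrier, counted from the separated molecules, rises by 2.2 kcal/mol on the way from the gas phase into the SMD (solvation model based on density) continuum model of acetonitrile, at B3LYP-D3(BJ)/def2-SVP, in electronic energy.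

What remains is where the step leads. The path closes on a reaction energy of -75.8 kcal/mol in electronic energy between the minima at the two ends of the path at B3LYP-D3(BJ)/def2-SVP in the gas phase. A second value is a reaction energy of -84.0 kcal/mol in electronic energy between the minima at the two ends of the path at ωB97M-V/def2-TZVP//B3LYP-D3(BJ)/def2-SVP in the gas phase. The separated species have a reaction energy of -89.9 kcal/mol in electronic energy between the separate, relaxed molecules of the two sides at ωB97M-V/def2-TZVP//B3LYP-D3(BJ)/def2-SVP in the gas phase. The blind forecast of -62.0 kcal/mol for the reaction energy in electronic energy between the separate, relaxed molecules of the two sides at ωB97M-V/def2-TZVP//B3LYP-D3(BJ)/def2-SVP in the gas phase lies 27.9 kcal/mol over the calculated value.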